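`Fc1cccc([C@@H:2]([CH:6]=[CH2:7])[O:1][C:4](C(F)(F)F)=[NH:8])c1`

Two bonds carry this step, N8-C7 and O1-C2; find them in the reaction as drawn: `Fc1cccc([C@@H:2]([CH:6]=[CH2:7])[O:1][C:4](C(F)(F)F)=[NH:8])c1>>Fc1cccc(/[CH:2]=[CH:6]/[CH2:7][NH:8][C:4](C(F)(F)F)=[O:1])c1`. On the left, O1 joins C2 to C4, N8 is double-bonded to C4, and C7 is the end carbon of the double bond C6-C7. N8-C7 forms and O1-C2 breaks. What happens to the bonds between them? C4-O1 rises to a double bond, N8-C4 drops to a single bond, C2-C6 rises to a double bond and C6-C7 drops to a single bond. As drawn, from left to right, this step is a [3,3]-sigmatropic rearrangement of an allylic imidate to an amide (the Overman type).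

How high is the barrier to all that? And when you quote it, which number do you mean: which kind of energy, counted from which point? Fix the terms before any number: energies are given in electronic energy at ωB97M-V/def2-TZVP//B3LYP-D3(BJ)/def2-SVP in the gas phase and a barrier is counted from the reactant at its lowest located minimum, unless something else is named. The saddle point of this step gives a barrier that comes to 32.8 kcal/mol above the reactant at its lowest located minimum, in electronic energy at ωB97M-V/def2-TZVP//B3LYP-D3(BJ)/def2-SVP in the gas phase.

Zero-point energy is the vibrational energy that a molecule keeps even at absolute zero. Bring that term in and you have a barrier that comes to 31.5 kcal/mol above the reactant at its lowest located minimum, in electronic energy with zero-point energy at ωB97M-V/def2-TZVP//B3LYP-D3(BJ)/def2-SVP in the gas phase. What about enthalpy? Here you read a barrier that comes to 31.2 kcal/mol above the reactant at its lowest located minimum, in enthalpy at ωB97M-V/def2-TZVP//B3LYP-D3(BJ)/def2-SVP in the gas phase. And free energy, with harmonic vibrations throughout? That kind of energy gives a barrier that comes to 32.8 kcal/mol above the reactant at its lowest located minimum, in free energy (harmonic, 1 atm) at ωB97M-V/def2-TZVP//B3LYP-D3(BJ)/def2-SVP in the gas phase. Now treat the low modes after Grimme, and the saddle point comes with a barrier that comes to 32.3 kcal/mol above the reactant at its lowest located minimum, in free energy (low modes after Grimme, 1 atm) at ωB97M-V/def2-TZVP//B3LYP-D3(BJ)/def2-SVP in the gas phase. Then there is the standard state. Harmonic free energy at the other standard state carries a barrier that comes to 32.8 kcal/mol above the reactant at its lowest located minimum, in free energy (harmonic, 1 M) at ωB97M-V/def2-TZVP//B3LYP-D3(BJ)/def2-SVP in the gas phase. The low-mode treatment there carries a barrier that comes to 32.3 kcal/mol above the reactant at its lowest located minimum, in free energy (low modes after Grimme, 1 M) at ωB97M-V/def2-TZVP//B3LYP-D3(BJ)/def2-SVP in the gas phase.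

From where have you been counting? Every barrier so far starts from the zero named at the outset. The path itself has a minimum at its reactant end, a starting point of its own. From that point the calculation has a barrier that comes to 31.9 kcal/mol above the minimum at the reactant end of the path, in electronic energy at ωB97M-V/def2-TZVP//B3LYP-D3(BJ)/def2-SVP in the gas phase.

Where does the step lead? The step has a -18.3 kcal/mol reaction energy between the minima at the two ends of the path, in electronic energy at ωB97M-V/def2-TZVP//B3LYP-D3(BJ)/def2-SVP in the gas phase. It also has a -21.7 kcal/mol reaction energy between the minima at the two ends of the path, in electronic energy at B3LYP-D3(BJ)/def2-SVP in the gas phase.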